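Question: which atoms of the two ketenes in `BrC=[C:9]=[O:5].O=[C:8]=[CH:1]C(F)(F)F>>O=[C:8]1[O:5]/[C:9](=C/Br)[C@H:1]1C(F)(F)F` have to be joined, and what becomes of their double bonds?

As drawn, from left to right, this step is a [2+2] cycloaddition of two ketenes to a 4-alkylidene beta-lactone (the diketene type).

The bonds to be made are C1-C9 and C8-O5. The bonds that give up part of their order are C1-C8 and C9-O5: C1-C8 drops to a single bond, and C9-O5 drops to a single bond. What is broken in each of these two is one bond of a double bond, and a single link remains between the same atoms.

The molecule on the left, `BrC=[C:9]=[O:5]`, is a ketene with C9 as its central carbon. C9 is doubly bonded to O5 on one side and, on the other, to a carbon that bears one bromine and one hydrogen. The partner, `O=[C:8]=[CH:1]C(F)(F)F`, is also a ketene, with C8 as its central carbon. C8 is doubly bonded to C1 and to an oxygen that carries no label. C1, the end carbon of this ketene, bears one hydrogen and the trifluoromethyl group.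

Each ketene gives two labelled atoms to the new skeleton: C9 and O5 from the bromine-bearing molecule, C1 and C8 from the other. The central carbon C9 bonds to the end carbon C1, and the oxygen O5 bonds to the central carbon C8. The double bond from C8 to the unlabelled oxygen stands on both sides of the arrow, as does the double bond from C9 to the bromine-bearing carbon.

The product `O=[C:8]1[O:5]/[C:9](=C/Br)[C@H:1]1C(F)(F)F` has a new four-membered ring, running C1, C9, O5, C8 and back to C1. In it, C8 bears the carbonyl oxygen and the ring oxygen O5, C9 bears an exocyclic double bond to the bromine-bearing carbon, and C1 is a drawn stereocentre with its hydrogen and the trifluoromethyl group.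

Counted from the separated molecules; in this class two molecules meet at the saddle point; all at B3LYP-D3(BJ)/def2-SVP, geometries and harmonic frequencies too, as ideal gases at 298.15 K and 1 atm each.

From electronic to Gibbs free energy a barrier adds three changes: zero-point energy, thermal enthalpy, and entropy times minus the temperature.

In electronic energy 23.1 kcal/mol, in free energy 37.1 kcal/mol: this reaction's correction comes to +14.0 kcal/mol.

Two molecules become one unit at the saddle point, so free motion turns into vibration: the entropy term alone comes to +13.5 kcal/mol.

272 reactions counted for the class: a median correction of +14.0 kcal/mol, four in five between +13.1 kcal/mol and +14.9 kcal/mol; here it lies inside that range.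

For a further reaction of the class: its electronic barrier plus 14.0 kcal/mol, margin 0.9 kcal/mol: enough in at least four of five counted reactions.

Here: 23.1 kcal/mol plus 14.0 kcal/mol makes 37.1 kcal/mol, against 37.1 kcal/mol computed: 0.0 kcal/mol apart, inside the margin.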